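What do the drawn structures alone tell us? In `COc1ccc([CH:3]=[N+:7]=[N-:1])cc1` the carbon C3 carries one hydrogen and a benzene ring that has a methoxy group at the position opposite to C3. C3 is joined to N7, which is drawn with a positive formal charge, and N7 is joined to the terminal N1, drawn with a negative one. In `C[C:4]#[CH:8]` the triple bond links C4, which bears a methyl group, and C8, which bears only a hydrogen.

What has to happen to reach `COc1ccc([C@H:3]2[N:7]=[N:1][C:4](C)=[CH:8]2)cc1`? Two bonds form: C3-C8 is a new bond and N1-C4 is a new bond. The bond C3-N7 drops to a single bond. The triple bond C8-C4 is drawn as a double bond in the product. The methyl group ends up on the carbon next to nitrogen, and the aryl group stays on C3, which is now a stereocentre. At the saddle point the reacting atoms form a ring of five atoms.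

How high is the barrier for this step, and from which point is it counted? The convention has to be fixed before any number is read: barriers are counted from the separated molecules; unless something else is named they are given in electronic energy, in the gas phase, at B3LYP-D3(BJ)/def2-SVP. All geometries, the saddle point and the minima on both sides, come from that one optimisation, and every further level is a single point on them.

With that settled, the geometry's own level yields a 13.5 kcal/mol barrier in electronic energy above the separated molecules at B3LYP-D3(BJ)/def2-SVP in the gas phase. What lies on the product side? The same treatment finds a reaction energy in electronic energy between the separate, relaxed molecules of the two sides at B3LYP-D3(BJ)/def2-SVP in the gas phase that comes to -49.3 kcal/mol.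

A sceptic then asks how the number looks under another name. Take the level with the hybrid of the same dispersion scheme and the triple-zeta basis. Here the calculation gives a 14.4 kcal/mol barrier in electronic energy above the separated molecules at PBE0-D3(BJ)/def2-TZVP//B3LYP-D3(BJ)/def2-SVP in the gas phase. As for the shift, in electronic energy in the gas phase, the change from B3LYP-D3(BJ)/def2-SVP to PBE0-D3(BJ)/def2-TZVP//B3LYP-D3(BJ)/def2-SVP moves the barrier, counted from the separated molecules, by 0.9 kcal/mol, which counts as about the same. For the product side one obtains a reaction energy in electronic energy between the separate, relaxed molecules of the two sides at PBE0-D3(BJ)/def2-TZVP//B3LYP-D3(BJ)/def2-SVP in the gas phase that comes to -55.3 kcal/mol.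

What of the remaining level? Its single points return a 16.8 kcal/mol barrier in electronic energy above the separated molecules at M06-2X/6-311+G(d,p)//B3LYP-D3(BJ)/def2-SVP in the gas phase, along with a reaction energy in electronic energy between the separate, relaxed molecules of the two sides at M06-2X/6-311+G(d,p)//B3LYP-D3(BJ)/def2-SVP in the gas phase that comes to -50.6 kcal/mol. Set against the level of the geometry, in electronic energy in the gas phase, the change from B3LYP-D3(BJ)/def2-SVP to M06-2X/6-311+G(d,p)//B3LYP-D3(BJ)/def2-SVP raises the barrier, counted from the separated molecules, by 3.3 kcal/mol.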